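The question is how the two orientations of the ring closure between `C=CN=[N+]=[N-]` and `C#CCC(=O)OC` compare in their barriers and at their transition states.

The drawn structures come first. In `C=C[N:2]=[N+:4]=[N-:5]` the vinyl group sits on N2, and N2 is joined to N4, which is joined to the terminal nitrogen N5. N5 carries no substituent. In `COC(=O)C[C:8]#[CH:1]` the triple bond joins C8 and C1. C8 carries the methylene group that links it to the ester group, and C1 carries a hydrogen. A methylene group therefore stands between the ester group and the triple bond.

N2 and N5 are the two nitrogens that bond to carbon, and C8 and C1 are the two carbons that receive them, so two pairings are possible. The substituted carbon at substituted nitrogen path is drawn `C=C[N:2]=[N+:4]=[N-:5].COC(=O)C[C:8]#[CH:1]>>C=C[n:2]1[n:4][n:5][cH:1][c:8]1CC(=O)OC`. In it N2-C8 forms and N5-C1 forms, and the product is `C=Cn1nncc1CC(=O)OC`, with the vinyl group and the arm bearing the ester on neighbouring ring atoms. The substituted carbon at terminal nitrogen path is drawn `C=C[N:2]=[N+:4]=[N-:5].COC(=O)C[C:8]#[CH:1]>>C=C[n:2]1[n:4][n:5][c:8](CC(=O)OC)[cH:1]1`. In it N2-C1 forms and N5-C8 forms, and the product is `C=C[n:2]1[cH:1][c:8](CC(=O)OC)[n:5][n:4]1`, where the ring carbon C1 with its hydrogen stands between N2 and C8. The two paths differ in which carbon goes to which nitrogen.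

From these structures the forecaster reasoned that neither partner was strongly polarized. It thought that the methylene group would insulate the ester group from the triple bond. The ester should then nudge the alkyne only slightly toward the pairing of C8 with N5. The forecaster judged that setting the vinyl group and the arm bearing the ester apart would help slightly. The forecaster expected that the two barriers would be nearly equal and that the substituted carbon at terminal nitrogen path would lie slightly below the other.

Unless something else is named, an energy here is an electronic energy at ωB97M-V/def2-TZVP on geometries from B3LYP-D3(BJ)/def2-SVP in the gas phase and a barrier is counted from the separated molecules. On the two barriers, the blind forecast that the two barriers would come out about the same does not hold: the barrier in electronic energy above the separated molecules at ωB97M-V/def2-TZVP//B3LYP-D3(BJ)/def2-SVP in the gas phase on the substituted carbon at substituted nitrogen path, 18.3 kcal/mol, is lower than that on the substituted carbon at terminal nitrogen path, 20.4 kcal/mol. The blind forecast of 0.7 kcal/mol for the gap between the two barriers in electronic energy above the separated molecules at ωB97M-V/def2-TZVP//B3LYP-D3(BJ)/def2-SVP in the gas phase came out 1.4 kcal/mol too small.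

Next come the transition states themselves. Bond orders are Wiberg bond orders in the IAO basis, at B3LYP-D3(BJ)/def2-SVP. On the substituted carbon at substituted nitrogen path, the forming bonds are N2-C8 and N5-C1. N2-C8 stands at 20% of its change in bond order at the transition state of the substituted carbon at substituted nitrogen path, and N5-C1 stands at 25% of its change in bond order. That transition state has a synchronicity of 0.89 at the transition state of the substituted carbon at substituted nitrogen path.

On the substituted carbon at terminal nitrogen path, the forming bonds are N2-C1 and N5-C8. N2-C1 stands at 22% of its change in bond order at the transition state of the substituted carbon at terminal nitrogen path, and N5-C8 stands at 22% of its change in bond order. At the transition state of the substituted carbon at terminal nitrogen path, N5-C8 and N2-C1 are about equally far along, and this transition state has a synchronicity of 0.99 at the transition state of the substituted carbon at terminal nitrogen path.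

With both transition states in view, the energies can be set side by side. The barrier in electronic energy above the separated molecules at ωB97M-V/def2-TZVP//B3LYP-D3(BJ)/def2-SVP in the gas phase of the substituted carbon at terminal nitrogen path lies 2.1 kcal/mol above that of the substituted carbon at substituted nitrogen path. The substituted carbon at substituted nitrogen path is favoured over the substituted carbon at terminal nitrogen path, of the paths computed.

How do the two transition states compare? As to their place on the path, the transition state is early in both paths. For the progress of the forming bonds, the mean share of their change in bond order that the two forming bonds have made at the transition state of the substituted carbon at substituted nitrogen path, 23%, and that at the transition state of the substituted carbon at terminal nitrogen path, 22%, are about the same. On the balance between the two forming bonds, the synchronicity at the transition state of the substituted carbon at terminal nitrogen path, 0.99, is larger than that at the transition state of the substituted carbon at substituted nitrogen path, 0.89.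

The two products can be compared as well: the reaction energy in electronic energy between the separate, relaxed molecules of the two sides at ωB97M-V/def2-TZVP//B3LYP-D3(BJ)/def2-SVP in the gas phase on the substituted carbon at substituted nitrogen path, -73.2 kcal/mol, is higher than that on the substituted carbon at terminal nitrogen path, -75.5 kcal/mol. Finally, the barrier in electronic energy above the separated molecules at B3LYP-D3(BJ)/def2-SVP in the gas phase on the substituted carbon at terminal nitrogen path, 14.2 kcal/mol, is higher than that on the substituted carbon at substituted nitrogen path, 11.3 kcal/mol.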